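Start with the left-hand structure of `c1ccc(C[C@@H:5]2[CH:4]=[N:3][CH2:6]2)cc1>>c1ccc(C/[CH:5]=[CH:4]\[N:3]=[CH2:6])cc1`, and with what stands around its ring. The ring has four atoms. C5 carries the benzyl group, a phenyl ring attached through a methylene carbon, and C5 is bonded to C4 and to C6. C4 is double-bonded to N3, and N3 is bonded to the methylene carbon C6. Now look at the right-hand side. The C5-C6 bond breaks. C5-C4 rises to a double bond, and N3-C6 rises to a double bond as well, while C4-N3 drops to a single bond. The benzyl group stays on C5. As drawn, from left to right, this step is a four-electron ring opening of a 1-azetine.

How high is the saddle point between these two structures? And when somebody quotes "the barrier", which number do they mean? You need a convention: unless something else is named, an energy here is an electronic energy at ωB97M-V/def2-TZVP on geometries from B3LYP-D3(BJ)/def2-SVP in the gas phase, and a barrier is counted from the reactant at its lowest located minimum. On that footing, the calculation places the step at a 41.7 kcal/mol barrier in electronic energy above the reactant at its lowest located minimum at ωB97M-V/def2-TZVP//B3LYP-D3(BJ)/def2-SVP in the gas phase.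

Now go from one kind of energy to the next. Zero-point energy is the vibrational energy that a molecule keeps even in its lowest vibrational state. Include it, and you have a 40.0 kcal/mol barrier in electronic energy with zero-point energy above the reactant at its lowest located minimum at ωB97M-V/def2-TZVP//B3LYP-D3(BJ)/def2-SVP in the gas phase. What about enthalpy? Here you find a 40.0 kcal/mol barrier in enthalpy above the reactant at its lowest located minimum at ωB97M-V/def2-TZVP//B3LYP-D3(BJ)/def2-SVP in the gas phase. Free energy comes next, and the harmonic treatment brings a 40.2 kcal/mol barrier in free energy (harmonic, 1 atm) above the reactant at its lowest located minimum at ωB97M-V/def2-TZVP//B3LYP-D3(BJ)/def2-SVP in the gas phase. Change the standard state, and you read a 40.2 kcal/mol barrier in free energy (harmonic, 1 M) above the reactant at its lowest located minimum at ωB97M-V/def2-TZVP//B3LYP-D3(BJ)/def2-SVP in the gas phase. Treat the low modes after Grimme, and you have a 40.1 kcal/mol barrier in free energy (low modes after Grimme, 1 atm) above the reactant at its lowest located minimum at ωB97M-V/def2-TZVP//B3LYP-D3(BJ)/def2-SVP in the gas phase. The change of standard state then yields a 40.1 kcal/mol barrier in free energy (low modes after Grimme, 1 M) above the reactant at its lowest located minimum at ωB97M-V/def2-TZVP//B3LYP-D3(BJ)/def2-SVP in the gas phase. Seen as a shift, going from electronic energy to free energy (low modes after Grimme, 1 M) at B3LYP-D3(BJ)/def2-SVP in the gas phase lowers the barrier, counted from the reactant at its lowest located minimum, by 1.7 kcal/mol.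

From where do you start counting? Every barrier up to now starts at the reactant's lowest minimum. The path has a minimum of its own at its reactant end, and the climb from there comes out as a 41.7 kcal/mol barrier in electronic energy above the minimum at the reactant end of the path at ωB97M-V/def2-TZVP//B3LYP-D3(BJ)/def2-SVP in the gas phase.

Where does the step lead? The step carries a -5.7 kcal/mol reaction energy in electronic energy between the minima at the two ends of the path at B3LYP-D3(BJ)/def2-SVP in the gas phase. The step shows a -1.4 kcal/mol reaction energy in electronic energy between the minima at the two ends of the path at ωB97M-V/def2-TZVP//B3LYP-D3(BJ)/def2-SVP in the gas phase.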